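`O=[CH:4][CH:2](O)[CH2:6][NH2:8]`

A: The aldehyde group sits at C4, the hydroxyl group on C2 right next to it, and the amino group on the methylene carbon C6, which is also joined to C2. As drawn, the step is `O=[CH:4][CH:2](O)[CH2:6][NH2:8]>>O[CH:2]=[CH2:6].O=[CH:4][NH2:8]`.

B: So C4, C2, C6 and N8 form an open chain in the reactant, and one molecule goes to two. What does each fragment keep?

A: One fragment, the formamide `[NH2:8][CH:4]=O`, holds C4 with its oxygen, and N8 is now bonded to C4. The other, the enol `[CH2:6]=[CH:2]O`, holds C2 with its hydroxyl group, and C6 is its methylene end.

B: Which bonds does that touch?

A: N8-C4 forms. C2-C4 breaks and C6-N8 breaks, and C2-C6 rises to a double bond. All of this runs over the same four atoms, C4, C2, C6 and N8, and at the transition state these reacting atoms form a ring of four atoms.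

B: What would one expect from the structures alone, with no energy in hand?

A: The forecaster reasoned that N8 would be the most nucleophilic atom and C4 the most electrophilic. It reasoned that the lone pair of N8 would attack C4 as the first motion. It expected N8-C4 to change before C6-N8.

B: And the two old bonds?

A: They would give way only behind that attack. The forecaster pictured a hidden tetrahedral-like stage ahead of the fragmentation. It expected a path in two stages through one saddle point.

B: Where along the path would that saddle point lie, and how high would it be?

A: The forecaster expected a central transition state. It reasoned that a four-membered geometry with poor orbital overlap would make the barrier high.

B: Then four questions go to the calculation: the height, the place of the saddle point, the sequence of the bonds and the number of stages. What are its energies counted from?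

A: Barriers are counted from the minimum at the reactant end of the path; unless something else is named they are given in electronic energy, in the gas phase, at B3LYP-D3(BJ)/def2-SVP.

B: And when we speak of how far a bond has changed?

A: By bond order is meant the Wiberg bond order in the IAO basis, by charge the IAO charge.

B: Good. Take the climb. What is there to look at in the molecule?

A: The lengths and bond orders of the three bonds that form or break, N8-C4, C2-C4 and C6-N8. 25% into the stretch of the path in which the bonds change, the electronic energy at B3LYP-D3(BJ)/def2-SVP in the gas phase stands at 24.2 kcal/mol above the minimum at the reactant end of the path; N8-C4 is 1.77 Å long (bond order 0.49), C2-C4 is 1.59 Å long (0.88), C6-N8 is 1.52 Å long (0.96).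

B: Keep going up. Where does the transition state lie?

A: The transition state comes at 57% of the stretch of the path in which the bonds change. On its position along the path, the blind forecast that the transition state would be central holds: judged by how far the bond changes have come, the transition state is central.

B: How high does it stand?

A: The climb comes out as a barrier in electronic energy above the minimum at the reactant end of the path at B3LYP-D3(BJ)/def2-SVP in the gas phase that comes to 58.3 kcal/mol. Beside it stands a barrier in electronic energy above the minimum at the reactant end of the path at ωB97M-V/def2-TZVP//B3LYP-D3(BJ)/def2-SVP in the gas phase that comes to 62.0 kcal/mol. The blind forecast of 62.0 kcal/mol for the barrier in electronic energy above the minimum at the reactant end of the path at B3LYP-D3(BJ)/def2-SVP in the gas phase was 3.7 kcal/mol too high.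

B: Now the sequence. Do the bonds change together or one after the other?

A: For the two bonds at C4, along the path N8-C4 changes before C2-C4. At the transition state, N8-C4 and C6-N8 are about equally far along.

B: Can each bond be given its own place on the path?

A: It can: N8-C4 is half changed at 38% of the stretch of the path in which the bonds change; C2-C4 is half changed at 60% of that stretch; C6-N8 is half changed at 53% of that stretch. As for the bonds at nitrogen, the blind forecast that N8-C4 would change before C6-N8 along the path has the numbers leaning in its favour: they put N8-C4 ahead, though not by enough on every measure for a firm call. The forecast that the path would run in two stages does not hold: along the path the bonds change in one stage.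

B: Past the saddle point, what is next to look at?

A: The same three bonds again, now at the close of the stretch in which they change. 99% into the stretch of the path in which the bonds change, the electronic energy at B3LYP-D3(BJ)/def2-SVP in the gas phase stands at 19.6 kcal/mol above the minimum at the reactant end of the path; N8-C4 is 1.39 Å long (bond order 1.15), C2-C4 is 2.49 Å long (0.03), C6-N8 is 2.61 Å long (0.00). The point at 99% of that stretch is not the path's end: its energy stands 29.2 kcal/mol above the minimum at the product end of the path. The step has a reaction energy of -9.6 kcal/mol in electronic energy between the minima at the two ends of the path at B3LYP-D3(BJ)/def2-SVP in the gas phase.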